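The forecaster could see the two drawn molecules, the product, the list of bonds that change and the requested shape of the transition state; no energy, length or bond order of the calculation was available to it. The reaction is `O=[N+]([O-])/[CH:5]=[CH:3]/[CH:2]=[CH2:4].CC(=O)[C:6](C)=[CH2:8]>>CC(=O)[C@@:6]1(C)[CH2:4][CH:2]=[CH:3][C@@H:5]([N+](=O)[O-])[CH2:8]1`. In the naming used below, partner A is `[CH2:4]=[CH:2]/[CH:3]=[CH:5]/[N+](=O)[O-]`, which bears C2, C3, C4 and C5, and partner B is `[CH2:8]=[C:6](C)C(C)=O`, which bears C6 and C8. In partner A the nitro group stands on C5, and C4 is the methylene end of the four-carbon chain. In partner B the carbon C6 carries both the acetyl group and a methyl group, and C8 is a methylene end. Two bonds form, C4-C6 and C5-C8, so a six-membered carbocycle closes. In the drawn structures C4-C2 drops to a single bond, C3-C5 drops to a single bond, C6-C8 drops to a single bond, and C2-C3 rises to a double bond. At the saddle point the reacting atoms form a ring of six atoms, and the path asked about is the endo one, with the acetyl carbonyl group s-cis to the C6-C8 double bond.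

The forecaster reasoned that the nitro group pulls electron density out of one partner and that the acetyl group does the same to the other. Neither molecule was therefore expected to serve the other as a good donor, and the orbital gap that drives the cycloaddition was expected to be wide. The forecaster argued that C6 has to become a quaternary carbon on the way, which should slow the reaction further. From both arguments it expected a barrier above that of a simple diene with a vinyl ketone. The forecaster thought that the contact at C6 would be the reluctant one, so that C4-C6 should be the long forming distance. The contact between the nitro-bearing carbon and the open methylene end was expected to be the short one. For the position along the path, the forecaster concluded that the transition state would be central.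

The geometry comes before the energy. In the optimised saddle point the contact to the doubly substituted carbon appears as C4-C6 at 2.44 Å at the transition state. On this distance, the forecast of 2.50 Å for C4-C6 was 0.06 Å too long, which counts as a hit. The other contact, from the nitro-bearing carbon to the methylene end of partner B, is found as C5-C8 at 2.10 Å. The forecast of 2.12 Å for C5-C8 was 0.02 Å too long, which counts as a hit. For reference, the path ends with C4-C6 at 1.57 Å at the product end of the path and C5-C8 at 1.54 Å.

The height of the saddle point needs a convention: barriers are counted from the separated molecules; unless something else is named they are given in electronic energy, in the gas phase, at ωB97M-V/def2-TZVP//B3LYP-D3(BJ)/def2-SVP. At the level of the geometry itself, the calculation gives a barrier of 11.5 kcal/mol in electronic energy above the separated molecules at B3LYP-D3(BJ)/def2-SVP in the gas phase. That value can be taken apart into what each partner pays and what the pair recovers: the 19.1 kcal/mol of electronic energy to distort partner A, the 11.7 kcal/mol of electronic energy to distort partner B and the electronic interaction energy of -19.3 kcal/mol between them add up to the barrier of 11.5 kcal/mol in electronic energy above the separated molecules at B3LYP-D3(BJ)/def2-SVP in the gas phase. The single-point refinement on the same geometry yields a barrier of 18.4 kcal/mol in electronic energy above the separated molecules at ωB97M-V/def2-TZVP//B3LYP-D3(BJ)/def2-SVP in the gas phase. As to the height, the blind forecast of 27.0 kcal/mol for the barrier in electronic energy above the separated molecules at ωB97M-V/def2-TZVP//B3LYP-D3(BJ)/def2-SVP in the gas phase was 8.6 kcal/mol too high. The ring closure as a whole comes with a -43.9 kcal/mol reaction energy in electronic energy between the separate, relaxed molecules of the two sides at ωB97M-V/def2-TZVP//B3LYP-D3(BJ)/def2-SVP in the gas phase.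

What remains is how far the bonding has changed at the saddle point. For this, the charges are IAO charges and the bond orders are of Wiberg's kind, in the IAO basis, at B3LYP-D3(BJ)/def2-SVP. Among the forming bonds, C4-C6 has covered 27% of the way to its product bond order at the transition state, and C5-C8 has covered 43% of the way to its product bond order. In the mean, on average the two forming bonds stand at 35% of their change in bond order. The analysis of all six changing bonds returns a synchronicity of 0.78 at the transition state, and along the path the bonds change in one stage. Concerning the position of the saddle point along the path, the blind forecast that the transition state would be central does not hold: the transition state is early.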